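`C1CCC([C@@H:5]([CH:7]=[CH2:9])[S:3][C:8]#[N:6])C1`

Both reactions run on the same working parts: a carbon, C5, that carries a sulfur and a vinyl group, with a cyano group on that sulfur. The cyclopentyl member, as drawn, is `C1CCC([C@@H:5]([CH:7]=[CH2:9])[S:3][C:8]#[N:6])C1>>C1CCC(/[CH:5]=[CH:7]/[CH2:9][N:6]=[C:8]=[S:3])C1`. The 4-nitrophenyl member is `O=[N+]([O-])c1ccc([C@@H:5]([CH:7]=[CH2:9])[S:3][C:8]#[N:6])cc1>>O=[N+]([O-])c1ccc(/[CH:5]=[CH:7]/[CH2:9][N:6]=[C:8]=[S:3])cc1`. In each, S3-C5 breaks and N6-C9 forms, and the reacting atoms make a ring of six atoms at the transition state. The drawings also show C5-C7 rising to a double bond, C7-C9 dropping to a single bond, N6-C8 dropping from a triple to a double bond and C8-S3 rising to a double bond. The sulfur ends up as the terminal atom of the new chain, and the alkene has moved over by one carbon.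

One thing is changed, the group on C5. The cyclopentyl group is a saturated ring of five carbons. The 4-nitrophenyl group is a benzene ring with a nitro group opposite the point of attachment. Neither group takes part in the drawn bond changes, yet each is attached directly to C5, an atom that loses a bond in the step. What does the swap do to the barrier? Does it alter how far the two bonds have come at the transition state? Does it alter where the step ends?

For the energies, unless something else is named, an energy here is an electronic energy at ωB97M-V/def2-TZVP on geometries from B3LYP-D3(BJ)/def2-SVP in the gas phase, and a barrier is counted from the reactant at its lowest located minimum. In the calculation, going from the cyclopentyl member to the 4-nitrophenyl member lowers the barrier in electronic energy above the reactant at its lowest located minimum at ωB97M-V/def2-TZVP//B3LYP-D3(BJ)/def2-SVP in the gas phase by 2.4 kcal/mol, from 24.8 kcal/mol to 22.4 kcal/mol.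

Now the two transition states. To judge how far each bond has moved, the bond orders are of Wiberg's kind, in the IAO basis, at B3LYP-D3(BJ)/def2-SVP. The changed group stands on C5. The bond to ask about next is S3-C5, and then N6-C9. Which of the two has moved further in each member? Here at the transition state of the cyclopentyl member, S3-C5 is further along than N6-C9, and at the transition state of the 4-nitrophenyl member, S3-C5 is further along than N6-C9. Set side by side, the two members are about the same in the mean share of their change in bond order that the two forming and breaking bonds have made, the share of its change in bond order that N6-C9 has made and the share of its change in bond order that S3-C5 has made, all at the transition state.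

Where on the path does the saddle point sit? Computed for the pair, the transition state is central in both members. How evenly do the bonds change? For this pair, the synchronicity at the transition state of the 4-nitrophenyl member, 0.53, is smaller than that at the transition state of the cyclopentyl member, 0.59.

Then the far end of the step, with the sulfur now in the chain's terminal isothiocyanate group. There, the reaction energy in electronic energy between the reactant and the product, each at its lowest located minimum at ωB97M-V/def2-TZVP//B3LYP-D3(BJ)/def2-SVP in the gas phase for the cyclopentyl member, -4.4 kcal/mol, is higher than that for the 4-nitrophenyl member, -8.9 kcal/mol.

Back at the calculation that supplied the geometries, the barrier in electronic energy above the reactant at its lowest located minimum at B3LYP-D3(BJ)/def2-SVP in the gas phase for the cyclopentyl member, 16.3 kcal/mol, is higher than that for the 4-nitrophenyl member, 12.3 kcal/mol.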